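On the left of `C[N:1](C)[CH:4](C)[CH2:7][O:3]N>>C[N:1](C)[CH2:7][CH:4](C)[O:3]N` sits a three-carbon chain: a methyl group, then C4, then the methylene carbon C7; the dimethylamino nitrogen N1 stands on C4, which also bears one hydrogen, and O3 stands on C7 and carries an amino group. A carbon-nitrogen bond forms, a carbon-oxygen bond forms, a carbon-nitrogen bond breaks and a carbon-oxygen bond breaks: this pattern the step shares with the other members of its class, steps that start from one molecule, all from two public data sets, all recomputed alike. For the class it counts which bonds change and which of them share an atom, nothing else in the molecule; no member has more than 10 non-hydrogen atoms. Reactant and product are isomers, built from the same atoms. N1 has three carbon neighbours and no hydrogen, while O3 has one carbon neighbour and the amino nitrogen. Four bonds change among four atoms. C4-N1 breaks and C7-O3 breaks, which takes the dimethylamino group off C4 and the oxygen off C7. At the saddle point the reacting atoms N1, C4, O3 and C7 form a ring of four atoms. The product `C[CH:4]([CH2:7][N:1](C)C)[O:3]N` holds two new bonds, C7-N1 and C4-O3: C7 is now a methylene carbon bearing the dimethylamino nitrogen, and C4 bears O3 with its amino group, beside the methyl group and the hydrogen. The geometries come from B3LYP-D3(BJ)/def2-SVP; the barriers, electronic energies in the gas phase, count from the minimum at the reactant end of the path. The barrier of this step: 75.1 kcal/mol at M06-2X/def2-TZVP; 75.0 kcal/mol at ωB97M-V/def2-TZVP; the move, -0.1 kcal/mol. Among the 107 steps of its class computed alike the median move is -2.1 kcal/mol; between -3.6 kcal/mol and -0.8 kcal/mol lie eight of ten: this step lies over the upper end of that span. For a next step computed alike expect the barrier at ωB97M-V/def2-TZVP within 1.5 kcal/mol of its barrier at M06-2X/def2-TZVP plus the class's median: in the class itself that held for eight of ten or more of the steps. This step's own barriers, 75.1 kcal/mol at M06-2X/def2-TZVP and 75.0 kcal/mol at ωB97M-V/def2-TZVP, differ by 0.1 kcal/mol; the sum with the median, 73.0 kcal/mol, is 2.0 kcal/mol off, outside the allowance; here the barrier at M06-2X/def2-TZVP taken as it is lies nearer than the sum. The 107 steps counted include this step.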